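On seeing the structures, the forecaster thought of a four-centre exchange that would trade two sigma bonds at once. Let us put it on the board. The reactant is `N#[C:7][CH2:3]C[C:6](=O)[NH:5]O`, and the products are `O=[C:6]1C[CH2:3]1` and `N#[C:7][NH:5]O`. In the reactant, C3 is a methylene carbon that bears the cyano carbon C7, and C6 is the carbonyl carbon that bears N5. Between reactant and products C3-C7 breaks and N5-C6 breaks. C3-C6 forms, giving a ring of three carbons, and N5-C7 forms, putting the cyano group on nitrogen. The four reacting atoms make up a ring of four at the saddle point.

The forecaster reasoned that both bonds to be given up would be strong ones. It reasoned that the bond to the cyano carbon should be costly to break, and that the amide bond would have partial double-bond character from the lone pair on N5. The forecaster argued that both would have to be largely broken before the new bonds could pay anything back. It thought the repayment would be poor, since the new carbon-carbon bond would close a three-membered ring around a carbonyl carbon squeezed into a very small angle. The products were expected to lie well above the reactant. The forecaster pictured N5 attacking the cyano carbon while a carbanion-like C3 would swing onto C6, and it judged that the orbitals would be poorly aligned in so short a chain. From all this it expected a very high barrier. It expected a transition state that would look like the products, with C3-C6 already fairly short and N5-C6 stretched well past its amide length.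

Now we turn to the calculation, geometry before energy. At the saddle point the calculation gives C3-C6 at 1.87 Å and N5-C7 at 1.42 Å and C3-C7 at 2.28 Å and N5-C6 at 1.85 Å at the transition state. A word on definitions before we go on: bond orders are Wiberg bond orders in the IAO basis and charges are IAO charges, at B3LYP-D3(BJ)/def2-SVP on the data set's geometries. For the two forming bonds, the bond order of C3-C6 at the transition state, 0.45, is smaller than that of N5-C7, 0.98. For the two breaking bonds, the bond order of N5-C6 at the transition state, 0.44, is larger than that of C3-C7, 0.24. On how far the bonds at the cyano carbon have changed: N5-C7 has made 82% of its change in bond order at the transition state, and C3-C7 has made 77% of its change in bond order. For the other pair, C3-C6 has made 46% of its change in bond order, and N5-C6 has made 63% of its change in bond order. Over all of them, on average the four forming and breaking bonds stand at 67% of their change in bond order. The calculation also puts a charge of -0.44 e on C3 and a charge of 0.43 e on C6.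

How high does this stand? For the convention, energies are given in electronic energy at B3LYP-D3/TZVP in the gas phase, unless something else is named, and a barrier is counted from the reactant as the data set optimised it on its own. Bond orders and charges are ours, at B3LYP-D3(BJ)/def2-SVP on the geometries of the RGD1 data set; the energies are that set's own, at B3LYP-D3/TZVP; the set assigned the saddle point to this reaction with a trained classifier, and it reports no path followed from it at a DFT level. The calculation gives a barrier in electronic energy at B3LYP-D3/TZVP in the gas phase (above the reactant as the data set optimised it on its own) that comes to 113.9 kcal/mol. Between the two sides it gives a 68.9 kcal/mol reaction energy in electronic energy at B3LYP-D3/TZVP in the gas phase (between the molecules of the two sides, each as the data set optimised it on its own). For the way back it gives a 45.1 kcal/mol reverse barrier in electronic energy at B3LYP-D3/TZVP in the gas phase (above the separate products, each as the data set optimised it on its own).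

We go through the items one by one. On the barrier: the blind forecast of 78.0 kcal/mol for the barrier in electronic energy at B3LYP-D3/TZVP in the gas phase (above the reactant as the data set optimised it on its own) came out 35.9 kcal/mol too low. On the forming carbon-carbon bond: the blind forecast of 1.98 Å for C3-C6 at the transition state came out 0.11 Å too long, which counts as a hit. On the amide bond: the forecast of 1.85 Å for N5-C6 came out exactly right, which counts as a hit. On the position of the saddle point: the blind forecast that the transition state would be late holds: this is a late transition state.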